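`Cl[C:4]1=[CH:1]CC[CH:3]=[CH:6]1.O=C[CH:8]=[CH2:7]`

Six atoms carry all the change at the saddle point: C1, C4, C6 and C3 of the diene `ClC1=CCCC=C1`, and C7 and C8 of the aldehyde `C=CC=O`. There they close a ring of six reacting atoms, in the endo shape, with the aldehyde s-cis. Written with labels, the step is `Cl[C:4]1=[CH:1]CC[CH:3]=[CH:6]1.O=C[CH:8]=[CH2:7]>>O=C[C@@H:8]1[C@H:3]2CC[C@H:1]([C:4](Cl)=[CH:6]2)[CH2:7]1`.

Read it off the drawings. C1-C7 forms and C3-C8 forms, so the methylene end C7 is tied to C1, the neighbour of the chlorine-bearing C4, and C8, which holds the aldehyde group, is tied to C3. C1-C4 drops to a single bond, and C6-C3 drops to a single bond. C4-C6 rises to a double bond, with the chlorine still on C4. C7-C8 drops to a single bond. The product `O=C[C@H]1C[C@@H]2CC[C@H]1C=C2Cl` is bicyclic, with the two methylene groups of the old ring as one of its bridges.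

How high is the barrier for this step, and how does the number depend on the level that is asked? A word on the convention comes ahead of any energy: unless something else is named, an energy here is an electronic energy at B3LYP-D3(BJ)/def2-SVP in the gas phase, and a barrier is counted from the separated molecules. The saddle point and the minima on both sides were optimised at this level, and every other level is a single point on those structures.

For the geometry's own level the calculation finds a barrier in electronic energy above the separated molecules at B3LYP-D3(BJ)/def2-SVP in the gas phase that comes to 9.1 kcal/mol. The step comes with a reaction energy of -36.9 kcal/mol in electronic energy between the separate, relaxed molecules of the two sides at B3LYP-D3(BJ)/def2-SVP in the gas phase.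

Next the same name with its added term left off. Here the result is a barrier in electronic energy above the separated molecules at B3LYP/def2-SVP//B3LYP-D3(BJ)/def2-SVP in the gas phase that comes to 19.6 kcal/mol. Against the starting value, in electronic energy in the gas phase, the change from B3LYP-D3(BJ)/def2-SVP to B3LYP/def2-SVP//B3LYP-D3(BJ)/def2-SVP raises the barrier, counted from the separated molecules, by 10.5 kcal/mol. The matching figure for the whole step is a reaction energy of -27.9 kcal/mol in electronic energy between the separate, relaxed molecules of the two sides at B3LYP/def2-SVP//B3LYP-D3(BJ)/def2-SVP in the gas phase.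

What does the third level give? It returns a barrier in electronic energy above the separated molecules at M06-2X/6-31G(d)//B3LYP-D3(BJ)/def2-SVP in the gas phase that comes to 13.0 kcal/mol, beside a reaction energy of -42.0 kcal/mol in electronic energy between the separate, relaxed molecules of the two sides at M06-2X/6-31G(d)//B3LYP-D3(BJ)/def2-SVP in the gas phase. In electronic energy in the gas phase, the change from B3LYP-D3(BJ)/def2-SVP to M06-2X/6-31G(d)//B3LYP-D3(BJ)/def2-SVP raises the barrier, counted from the separated molecules, by 3.9 kcal/mol.

The fourth level has a barrier in electronic energy above the separated molecules at ωB97X-D/6-311+G(d,p)//B3LYP-D3(BJ)/def2-SVP in the gas phase that comes to 16.4 kcal/mol. Its energy for the step is a reaction energy of -38.3 kcal/mol in electronic energy between the separate, relaxed molecules of the two sides at ωB97X-D/6-311+G(d,p)//B3LYP-D3(BJ)/def2-SVP in the gas phase. In electronic energy in the gas phase, the change from B3LYP-D3(BJ)/def2-SVP to ωB97X-D/6-311+G(d,p)//B3LYP-D3(BJ)/def2-SVP raises the barrier, counted from the separated molecules, by 7.4 kcal/mol.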